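Take the rings first; your question, which axis is the cheaper one to turn, comes after them. Case A, `C1C([C@@H](CC)n2c(c(C)[n:2][c:5]3[c:3]([n:8]cnc23)-[c:4]2[c:7](C)cc(OC(F)F)c([cH:6]2)Cl)=O)C1`, has two fused six-membered rings, both containing nitrogen, and C3 of that pair is joined by the single bond C3-C4 to a benzene ring. Case B, `[c:10]12n(c(N(CC)CC)nc(C)[n:9]2)n[c:18]([CH3:14])[c:12]1-[c:15]1[c:11](cc(OC)c([cH:17]1)F)[Cl:16]`, has a five-membered ring fused to a six-membered ring, and C12 of the five-membered ring is joined by the single bond C12-C15 to a benzene ring. Each shows a biaryl-type turn through the plane. Everything that follows comes from one source. Behind both energies and geometries stands OrbMol v2 (a neural network potential). Now compare the atoms flanking each axis. In both molecules the benzene ring carries a hydrogen on one flank and a substituent on the other, and the partner has a ring-fusion atom on one flank. The differences lie in the partner's remaining flank and in the ring holding the axis, six-membered in one drawing and five-membered in the other. Read the flanks as pairs, each atom on one ring facing an atom on the other.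

Next to the axis of case A, C5 belongs to a fused ring, N8 is bare, C7 bears a methyl group and C6 bears a hydrogen. Going through the plane brings C5 of case A past C6 and N8 past C7. In the first minimum the angle between the two ring planes of case A is about 50°, at the saddle point 0°, in the second minimum about 50°. On the edge where C5 of case A faces C6, the closest contact at the saddle point is N2···H6 at 2.04 Å. The potential mimics ωB97M-V in def2-TZVPD. Now read the other drawing the same way, flanks first and contacts after.

Around C12-C15 of case B, C10 belongs to a fused ring, C18 bears a methyl group, C11 bears a chlorine and C17 bears a hydrogen. Going through the plane brings C10 of case B past C17 and C18 past C11. At the saddle point the twist about C12-C15 of case B comes to 0°; it is about 55° in the first minimum and about 60° in the second minimum. At the saddle point the torsion C10-C12-C15-C11 of case B comes to 180°. Where C10 of case B passes C17, N9···H17 closes to 1.99 Å at the saddle point. At the saddle point, where C18 of case B meets C11, H14···Cl16 is down to 2.65 Å. At the transition state C12-C15 of case B comes to 1.50 Å; it is 1.47 Å in the first minimum and 1.47 Å in the second minimum. At the transition state the angle C10-C12-C15 of case B comes to 122°; it is 126° in the first minimum and 126° in the second minimum.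

With the geometry read, turn to the energies. Barriers start from the first minimum, as gas-phase electronic energy. The calculation finds a climb of 6.0 kcal/mol to the saddle point for case A and a saddle point 11.8 kcal/mol above the start for case B. One starting conformer of each molecule was followed. End minus start of case A is 0.1 kcal/mol, too little to call one the lower. The end of case B lies at 0.2 kcal/mol against the start, which counts as level. One way over the top was located in each molecule, and others may exist. Set the two climbs side by side and you have the answer to your question. Case A passes over a barrier 5.8 kcal/mol lower than that of case B. Keep the drawings in view when you read that gap, as the ring systems and their substituents differ well beyond the flanks. These are different molecules, so a gap in barrier need not come from the axis alone.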